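Question: from the structures alone, how high is the barrier for the acyl shift that opens the ring of `C[C:9](=O)[O:1][C:5]1(N)[NH:2]OC1C` to give `CC(=O)NOC(C)C(N)=O`, and what does its transition state look like?

The forecaster thought first of C5, a ring carbon that carries both an amino group and an acetoxy group. It reasoned that such a carbon would want to collapse into a carbonyl. The drawn structures say what has to happen. The reaction is `CC1O[NH:2][C:5]1(N)[O:1][C:9](C)=O>>CC(O[NH:2][C:9](C)=O)[C:5](N)=[O:1]`. The reactant holds a ring of four atoms in which nitrogen and oxygen are neighbours. The acetyl carbon C9 moves from O1 to the ring nitrogen: N2-C9 forms and C9-O1 breaks. In the same step N2-C5 breaks, which opens the ring, and C5-O1 rises to a double bond. The atoms N2, C5, O1 and C9 make up the ring of four reacting atoms at the transition state.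

The forecaster pictured the lone pair of N2 attacking C9. It reasoned that C9-O1 would loosen as C9 became tetrahedral, and that the electrons released on O1 would push into C5 and expel N2. On the barrier, the forecaster argued that opening the small ring and making an amide should lower the cost. It also reasoned that a four-centre arrangement and the cleavage of a carbon-nitrogen single bond should keep the barrier accessible but not trivial. On the geometry, the forecaster expected C9-O1 to be stretched but not yet gone at the saddle point, since it thought the attack of N2 on C9 would come first. It expected N2-C5 to be the more fully broken of the two, because it thought the emerging carbonyl would drive that cleavage. With one bond forming and two breaking to a like degree, the forecaster concluded that the transition state should be neither early nor late.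

Now the calculation. As to the course of the reaction, the path runs in one stage. The saddle point has a single imaginary frequency of 469i cm-1, and it shows lengths of 1.77 Å for N2-C9 and 1.72 Å for C9-O1 and 1.70 Å for N2-C5 at the transition state. For reference, the calculation gives C9-O1 measuring 1.36 Å at the reactant end of the path and N2-C5 measuring 1.49 Å. For the electronic side, charges are IAO charges and bond orders are Wiberg bond orders in the IAO basis, at B3LYP-D3(BJ)/def2-SVP. On the two breaking bonds, the bond order of C9-O1 at the transition state, 0.51, is smaller than that of N2-C5, 0.62. So the guess that N2-C5 would be the more fully broken of the two did not hold. The calculation also gives an N2-C9 bond order of 0.54 at the transition state and a C5-O1 bond order of 1.15. Over the whole set, the three forming and breaking bonds have made 44% of their change in bond order on average, and the calculation gives a synchronicity of 0.90 at the transition state.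

For the energies, what follows is electronic energy at ωB97M-V/def2-TZVP on geometries from B3LYP-D3(BJ)/def2-SVP in the gas phase wherever nothing else is named, with each barrier counted from the minimum at the reactant end of the path. The calculation gives a barrier of 29.9 kcal/mol in electronic energy above the minimum at the reactant end of the path at ωB97M-V/def2-TZVP//B3LYP-D3(BJ)/def2-SVP in the gas phase. The ring opening comes with a reaction energy of -30.8 kcal/mol in electronic energy between the minima at the two ends of the path at ωB97M-V/def2-TZVP//B3LYP-D3(BJ)/def2-SVP in the gas phase.

The verdicts follow item by item. On the barrier: the blind forecast of 28.0 kcal/mol for the barrier in electronic energy above the minimum at the reactant end of the path at ωB97M-V/def2-TZVP//B3LYP-D3(BJ)/def2-SVP in the gas phase came out 1.9 kcal/mol too low, which counts as a hit. On the acyl-oxygen bond: the blind forecast of 1.85 Å for C9-O1 at the transition state came out 0.13 Å too long, which counts as a hit. On the ring bond: the forecast of 2.05 Å for N2-C5 came out 0.35 Å too long. On the position of the saddle point: the blind forecast that the transition state would be central holds: this is a central transition state.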